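The bonds to be made and broken can all be named by the atom labels of this drawing: `C[N+:5](=[CH2:7])[N-:1]C(=O)C(F)(F)F.[CH:4]#[CH:8]>>C[N:5]1[CH2:7][CH:4]=[CH:8][N:1]1C(=O)C(F)(F)F`. The step drawn here, read from left to right, is a 1,3-dipolar cycloaddition of an azomethine imine to an alkyne.

Two bonds have to be made, C7-C4 and N1-C8. The other two changes concern C7-N5 and C4-C8, which stay in place as bonds of reduced order, and no bond is lost outright.

The azomethine imine is a small open-chain molecule built on a nitrogen-nitrogen bond between N5 and N1. N5 carries the formal positive charge. It bears a methyl group and is double-bonded to C7, a methylene end with two hydrogens. N1 carries the formal negative charge. Beyond N5, its one substituent is a trifluoroacetyl group, attached through the carbonyl carbon, and that carbon bears the trifluoromethyl group. The reacting ends of this molecule are C7 and N1, with N5 between them.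

The alkyne is acetylene itself: C4 and C8 are joined by a triple bond, and each bears one hydrogen and no other substituent.

C7 takes C4 as a new partner, and N1 takes C8. C7-N5 drops to a single bond, and C4-C8 drops to a double bond.

The product has a new ring of five atoms, and the nitrogen-nitrogen bond is part of it. Its two nitrogens carry no formal charge: N5 keeps the methyl group and N1 keeps the trifluoroacetyl group. C7 is now a ring methylene, and C4 and C8 each still bear their hydrogen.

Both barriers count from the separated molecules, at B3LYP-D3(BJ)/def2-SVP in the gas phase, with geometries and harmonic frequencies of that level; in this class two molecules meet at the saddle point. Vibrations keep half a quantum each even at absolute zero: the zero-point energy; its change on the way to the saddle point goes into the barrier. In electronic energy 5.4 kcal/mol, with zero-point energy 6.5 kcal/mol: this reaction's correction comes to +1.1 kcal/mol. 54 reactions of the class are counted: their median correction is +1.0 kcal/mol, and four of five run from +0.7 kcal/mol to +1.2 kcal/mol. Among these reactions a correction of +1.0 kcal/mol brought the electronic barrier to the one with zero-point energy, within a margin of 0.3 kcal/mol, in at least four cases in five. 5.4 kcal/mol plus 1.0 kcal/mol makes 6.4 kcal/mol; computed: 6.5 kcal/mol; the gap, 0.1 kcal/mol, lies inside the margin.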